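`COC(=O)[C:4]1=[CH:1][CH:8]=[CH:6]C1.C[CH:9]=[O:3]>>COC(=O)[C@@:4]12C[C@@H:6]([CH:8]=[CH:1]1)[C@H:9](C)[O:3]2`

`C[C:4]1=[CH:1][CH:8]=[CH:6]C1.C[CH:9]=[O:3]>>C[C@@:4]12C[C@@H:6]([CH:8]=[CH:1]1)[C@H:9](C)[O:3]2`

As drawn, from left to right, either reaction is a hetero-Diels-Alder reaction of a diene with a heterodienophile.

Same in both: the partner is acetaldehyde, with carbonyl carbon C9 double-bonded to O3 and carrying a methyl group. The other molecule is a cyclopentadiene: a five-membered carbon ring with double bonds C1-C4 and C6-C8, the single bond C8-C1 between them, and one methylene carbon closing the ring between C4 and C6. In both reactions C6-C9 forms and C4-O3 forms, and those are the two new bonds. Nothing comes apart as drawn. C1-C4 drops to a single bond, C6-C8 drops to a single bond, C9-O3 drops to a single bond, and C8-C1 rises to a double bond.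

The one group that differs sits directly on C4, an atom that takes on a new bond: the methoxycarbonyl member has the ester group there, the methyl member a methyl group. Note to self: that methyl is separate from the one on C9, which both reactions have.

Each product is a bridged bicyclic ether with bridgeheads C4 and C6. Three bridges link them: the methylene carbon, the C1 and C8 pair, and the O3 and C9 pair. C4 ends up bonded to O3, C1, the methylene carbon and the varied group.

A barrier means, for both members, the height above the separated molecules; the numbers compared are barriers at B3LYP-D3(BJ)/def2-SVP in the gas phase; at 1.0 kcal/mol or less a gap counts as too close to call; the geometries come from B3LYP-D3(BJ)/def2-SVP for both kinds of energy, the harmonic frequencies from the same level; zero-point-corrected means that the zero-point energy of the harmonic vibrations is added to the electronic energy. The members are compared by their exo transition states, and the endo ones are left out.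

The methoxycarbonyl member's barrier stands at 22.1 kcal/mol and the methyl member's at 16.2 kcal/mol in electronic energy: the methyl member has the lower one, by 5.9 kcal/mol.

In the zero-point-corrected energy the calculation gives 24.6 kcal/mol for the methoxycarbonyl member and 18.8 kcal/mol for the methyl member: the methyl member has the lower one, by 5.8 kcal/mol.

Going from electronic energy to the zero-point-corrected energy, the barrier of the methoxycarbonyl member moves by +2.5 kcal/mol, that of the methyl member by +2.6 kcal/mol: the gap (the methyl member's barrier less the methoxycarbonyl member's) goes from -5.9 kcal/mol to -5.8 kcal/mol and so moves by 0.1 kcal/mol.

Across 509 counted pairs of 516 reactions in this class, a gap moves by 0.2 kcal/mol in the median where a barrier moves by 2.1 kcal/mol (sizes alone), and by 0.4 kcal/mol or less in eight pairs of ten; where the gap is called in electronic energy, in 357 pairs, the order holds in the zero-point-corrected energy in 344, turns in none and is too close to call in 13; this pair is one of those counted.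

Should a further pair of this class come up, the estimate of the gap in the zero-point-corrected energy is the gap in electronic energy, to within 0.4 kcal/mol in eight cases of ten; a single barrier is another matter: its median move, 2.1 kcal/mol, is at least twice the gap's, 0.2 kcal/mol; the 0.4 kcal/mol comes from the spread of the gaps' moves and holds nothing of the error of the harmonic treatment.

For this pair the gap's move is 0.1 kcal/mol: within the 0.4 kcal/mol of eight in ten; the order of the two holds, with the methyl member the lower in electronic energy as in the zero-point-corrected energy.

How often such an estimate holds was counted on some computed cases of the class; for further cases it may hold less often.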